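`C[C:2]1(C)[C:9](=O)[O:6][C@@H:4]1c1ccoc1>>C[C:2](C)=[CH:4]c1ccoc1.O=[C:9]=[O:6]`

`C[C:2]1(C)[C:9](=O)[O:6][C@@H:4]1CC#N>>C[C:2](C)=[CH:4]CC#N.O=[C:9]=[O:6]`

The two reactions drawn here belong to one class: read from left to right, each is a loss of carbon dioxide from a beta-lactone ([2+2] cycloreversion to an alkene).

The single change between the two structures is the group on C4: a furan ring bound through one of its ring carbons in the 3-furyl member, and a methylene carbon bearing a cyano group in the cyanomethyl member. Everything else in the drawing is common to both. Each reactant is a beta-lactone, a four-membered ring of three carbons and one oxygen. The ring runs from C2 to C9, on to O6 and C4, and back to C2. C2 carries two methyl groups, C9 is the carbonyl carbon, O6 is the ring oxygen, and C4 carries one hydrogen in addition to the varied group. In both reactions two bonds break, C2-C9 and C4-O6, and no new pair of atoms becomes bonded. C2-C4 rises to a double bond, and O6-C9 rises to a double bond. The varied group stands directly on C4, an atom at which a bond breaks. The products of each reaction are carbon dioxide, built from C9, O6 and the carbonyl oxygen, and an alkene with the two methyl groups on C2 and the hydrogen and the varied group on C4.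

No structure is optimised anew for the other kind of energy: geometries and harmonic frequencies are those of B3LYP-D3(BJ)/def2-SVP; a barrier means, for both members, the height above the reactant at its lowest located minimum; every barrier below is computed at B3LYP-D3(BJ)/def2-SVP in the gas phase; two barriers that lie 1.0 kcal/mol or less apart count as too close to call; 298.15 K and 1 atm, ideal gas, are the conditions of the free energies.

In electronic energy one finds a barrier of 32.6 kcal/mol for the 3-furyl member and of 40.6 kcal/mol for the cyanomethyl member, a gap of 8.0 kcal/mol with the 3-furyl member as the lower.

For the 3-furyl member the barrier in free energy is 30.3 kcal/mol, for the cyanomethyl member it is 37.2 kcal/mol, a gap of 6.9 kcal/mol with the 3-furyl member as the lower.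

With the change of the kind of energy the 3-furyl member's barrier moves by -2.3 kcal/mol and the cyanomethyl member's by -3.4 kcal/mol; with its sign, as the cyanomethyl member's barrier less the 3-furyl member's, the gap reads +8.0 kcal/mol and then +6.9 kcal/mol: a move of 1.1 kcal/mol.

For the 196 pairs counted in this class, which 106 reactions make up, a gap moves by 0.3 kcal/mol in the median where a barrier moves by 3.1 kcal/mol (sizes alone), and by 0.7 kcal/mol or less in eight pairs of ten; 151 of the pairs have a gap that is called in electronic energy: in free energy the order is kept in 142 of these, turned round in none and too close to call in 9; this pair is among those counted.

Should a further pair of this class come up, the gap in free energy is estimated as the gap in electronic energy, plus or minus 0.7 kcal/mol in eight cases of ten; a single barrier is another matter: its median move, 3.1 kcal/mol, is at least twice the gap's, 0.3 kcal/mol; none of these numbers says how accurate the harmonic treatment is.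

Worked on this pair: a move of 1.1 kcal/mol, beyond the 0.7 kcal/mol that eight of ten keep; the order of the two holds, with the 3-furyl member the lower in electronic energy as in free energy.

How often such an estimate holds was counted on some computed cases of the class; for further cases it may hold less often.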